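`C[C:6]#[N+:3][N-:2][CH:1]=[O:8]`

Bonds to make and break at C6, N3, N2, C1 and O8, labels as in `C[C:6]#[N+:3][N-:2][CH:1]=[O:8]>>C[c:6]1[n:3][n:2][cH:1][o:8]1`. As drawn, from left to right, this step is a ring closure of an N-acyl nitrile imine to a 1,3,4-oxadiazole.

Take the reactant along its chain. C6 carries the methyl group and is joined to N3 by a triple bond. N3 carries the formal positive charge and has two neighbours, C6 and N2. N2 carries the formal negative charge and has two neighbours, N3 and C1. C1 is the carbon of a formyl group: it bears one hydrogen, has a single bond to N2 and a double bond to O8. O8 is the end of the chain, bonded to C1 alone. So C6 and O8 are the two ends of the labelled chain, and the reactant has no ring anywhere.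

The one new bond joins those two ends: C6-O8 forms. Nothing in the chain breaks; three of its bonds change order instead. C1-O8 drops to a single bond. N2-C1 rises to a double bond. C6-N3 starts as a triple bond and ends as a double bond, once the ring is written with alternating bonds. The link between the two nitrogens stays in place, no hydrogen moves, and no second molecule takes part.

New in the product is a five-membered ring of C6, N3, N2, C1 and O8. O8 now bears two carbons, C6 and C1, and the formal charges on N3 and N2 are gone. The methyl group stays on C6 and the hydrogen on C1.

B3LYP-D3(BJ)/def2-SVP for energies, geometries and harmonic frequencies alike, an ideal gas at 298.15 K and 1 atm; in this class one molecule passes through the saddle point, and barriers count from the reactant at its lowest located minimum. A Gibbs free energy of activation adds to the electronic barrier the changes in zero-point energy, thermal enthalpy and, times minus the temperature, entropy. 7.0 kcal/mol in electronic energy, 7.6 kcal/mol in free energy: a correction of +0.6 kcal/mol. One molecule keeps its translation and nearly all its rotation: the entropy term alone comes to +1.7 kcal/mol. 97 reactions of the class are counted: their median correction is +0.8 kcal/mol, and four of five run from +0.4 kcal/mol to +1.4 kcal/mol; here it lies inside that range. What to try on a further reaction of the class: add 0.8 kcal/mol, allow a margin of 0.6 kcal/mol; at least four cases in five stayed inside that. Here: 7.0 kcal/mol plus 0.8 kcal/mol makes 7.8 kcal/mol, against 7.6 kcal/mol computed: 0.2 kcal/mol apart, inside the margin.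

How often such an estimate holds was counted on some computed cases of the class; for further cases it may hold less often.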